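`C[Si](C)(C)C[C:7](=[CH2:8])[CH2:4][O:1][C:9]#[N:2]`

One bond to make, N2-C8, and one to break, O1-C4: that is the job in `C[Si](C)(C)C[C:7](=[CH2:8])[CH2:4][O:1][C:9]#[N:2]>>C[Si](C)(C)C[C:7]([CH2:8][N:2]=[C:9]=[O:1])=[CH2:4]`. As drawn, from left to right, this step is a [3,3]-sigmatropic rearrangement of an allylic cyanate or thiocyanate to an isocyanate or isothiocyanate. On the left stands `[CH2:8]=[C:7]([CH2:4][O:1][C:9]#[N:2])C[Si](C)(C)C`, an allylic cyanate. Its oxygen O1 links the methylene carbon C4 to the cyano carbon C9, and C9 carries a triple bond to the nitrogen N2. C4 is joined to C7, and C7 has a double bond to the terminal methylene carbon C8. On the right stands `[CH2:4]=[C:7]([CH2:8][N:2]=[C:9]=[O:1])C[Si](C)(C)C`, an allylic isocyanate, with C8 now tied to the nitrogen of a nitrogen-carbon-oxygen chain. Besides the two bonds named at the start, four drawn bonds change. C9-O1 rises to a double bond, and N2-C9 goes from triple to double, which gives the isocyanate group. C4-C7 rises to a double bond, and C7-C8 drops to a single bond, which puts the alkene on the other side of C7. C4 and C8 each carry two hydrogens and no other group. C7 has no hydrogen. Its third substituent is a trimethylsilylmethyl group: a methylene carbon bonded to C7 and to a silicon that bears three methyl groups. C9 has no hydrogen either.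

All energies are electronic energies in the gas phase; reaction energies are differences between the reactant and the product, each at its lowest located minimum; both levels are run on one set of geometries, from B3LYP-D3(BJ)/def2-SVP. This step's reaction energy is -29.5 kcal/mol at B3LYP-D3(BJ)/def2-SVP and -26.5 kcal/mol at ωB97M-V/def2-TZVP, a shift of +3.0 kcal/mol. For this class (378 counted steps), the same change of level shifts the reaction energy by +5.6 kcal/mol in the median, by +2.3 kcal/mol to +8.8 kcal/mol in eight of ten; this step is among those counted and lies inside that span. For a further step in this class, its reaction energy at B3LYP-D3(BJ)/def2-SVP plus 5.6 kcal/mol stands for the one at ωB97M-V/def2-TZVP, give or take 3.3 kcal/mol, as far as that span reaches from the median; what the margin covers is the shift's spread among the counted steps, not the error of either level. This step by the rule: -29.5 kcal/mol plus 5.6 kcal/mol comes to -23.9 kcal/mol, against -26.5 kcal/mol at ωB97M-V/def2-TZVP; 2.6 kcal/mol apart, inside the margin.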